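`C[C:2]1(C)[C:5](=O)[CH:3]=[C:9]1c1ccncc1`

Note to self, start from the drawing. The ring has four members: C2 carries two methyl groups, C5 is the carbonyl carbon, C3 carries one hydrogen, and C9 carries the pyridine ring. The reaction as drawn is `C[C:2]1(C)[C:5](=O)[CH:3]=[C:9]1c1ccncc1>>C[C:2](C)=[C:9](c1ccncc1)[CH:3]=[C:5]=O`. Reading the two sides, C5-C2 breaks, C3-C9 drops to a single bond, C9-C2 rises to a double bond and C5-C3 rises to a double bond.

The step drawn here, read from left to right, is an electrocyclic ring opening of a cyclobutenone to a vinylketene.

The forecaster reasoned that opening the small ring would be traded against the loss of a carbon-carbon single bond and a less stable carbonyl type. For the bare ring that trade was expected to be close to even. The forecaster expected the two methyl groups on C2 to stabilize the new double bond. The forecaster argued that the pyridine ring would also favour the open form, through conjugation with both the alkene and the ketene. The forecaster concluded that the opening would be downhill. For the climb, the forecaster reasoned that the methyl groups and the ring on C9 would ease the stretching of C5-C2, and it expected a barrier under that of the unsubstituted cyclobutenone.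

Before any energy, the convention: what follows is electronic energy at ωB97M-V/def2-TZVP on geometries from B3LYP-D3(BJ)/def2-SVP in the gas phase wherever nothing else is named, with each barrier counted from the reactant at its lowest located minimum. The saddle point stands at a barrier in electronic energy above the reactant at its lowest located minimum at ωB97M-V/def2-TZVP//B3LYP-D3(BJ)/def2-SVP in the gas phase that comes to 31.0 kcal/mol. The blind forecast of 27.0 kcal/mol for the barrier in electronic energy above the reactant at its lowest located minimum at ωB97M-V/def2-TZVP//B3LYP-D3(BJ)/def2-SVP in the gas phase lies 4.0 kcal/mol under the calculated value.

Now through the kinds of energy. Zero-point energy is the vibrational energy that a molecule keeps even in its lowest state. With that term the climb is a barrier in electronic energy with zero-point energy above the reactant at its lowest located minimum at ωB97M-V/def2-TZVP//B3LYP-D3(BJ)/def2-SVP in the gas phase that comes to 29.3 kcal/mol. Going from electronic energy to electronic energy with zero-point energy at B3LYP-D3(BJ)/def2-SVP in the gas phase lowers the barrier, counted from the reactant at its lowest located minimum, by 1.7 kcal/mol. Enthalpy brings a barrier in enthalpy above the reactant at its lowest located minimum at ωB97M-V/def2-TZVP//B3LYP-D3(BJ)/def2-SVP in the gas phase that comes to 29.3 kcal/mol. The next kind gives a barrier in free energy (harmonic, 1 atm) above the reactant at its lowest located minimum at ωB97M-V/def2-TZVP//B3LYP-D3(BJ)/def2-SVP in the gas phase that comes to 29.6 kcal/mol. A separate treatment of the low modes gives a barrier in free energy (low modes after Grimme, 1 atm) above the reactant at its lowest located minimum at ωB97M-V/def2-TZVP//B3LYP-D3(BJ)/def2-SVP in the gas phase that comes to 29.4 kcal/mol. The standard state is the remaining choice, and the harmonic count then has a barrier in free energy (harmonic, 1 M) above the reactant at its lowest located minimum at ωB97M-V/def2-TZVP//B3LYP-D3(BJ)/def2-SVP in the gas phase that comes to 29.6 kcal/mol. The final entry for this saddle point is a barrier in free energy (low modes after Grimme, 1 M) above the reactant at its lowest located minimum at ωB97M-V/def2-TZVP//B3LYP-D3(BJ)/def2-SVP in the gas phase that comes to 29.4 kcal/mol.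

Now the starting point of the count. The path itself offers a barrier in electronic energy above the minimum at the reactant end of the path at ωB97M-V/def2-TZVP//B3LYP-D3(BJ)/def2-SVP in the gas phase that comes to 31.0 kcal/mol.

Where does the step lead? The path closes with a reaction energy of 2.0 kcal/mol in electronic energy between the minima at the two ends of the path at ωB97M-V/def2-TZVP//B3LYP-D3(BJ)/def2-SVP in the gas phase. The two sides show a reaction energy of 2.1 kcal/mol in electronic energy between the separate, relaxed molecules of the two sides at ωB97M-V/def2-TZVP//B3LYP-D3(BJ)/def2-SVP in the gas phase. The geometry method has a reaction energy of 1.1 kcal/mol in electronic energy between the minima at the two ends of the path at B3LYP-D3(BJ)/def2-SVP in the gas phase. As for the energy of the whole step, the blind forecast of -5.0 kcal/mol for the reaction energy in electronic energy between the separate, relaxed molecules of the two sides at ωB97M-V/def2-TZVP//B3LYP-D3(BJ)/def2-SVP in the gas phase lies 7.1 kcal/mol under the calculated value.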